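`C1CCC([C@@H:2]([CH:5]=[CH2:3])[S:6][C:1]#[N:4])C1>>C1CCC(/[CH:2]=[CH:5]/[CH2:3][N:4]=[C:1]=[S:6])C1`

`c1cncc([C@@H:2]([CH:5]=[CH2:3])[S:6][C:1]#[N:4])c1>>c1cncc(/[CH:2]=[CH:5]/[CH2:3][N:4]=[C:1]=[S:6])c1`

Read from left to right, both reactions drawn here are of one class: each is a [3,3]-sigmatropic rearrangement of an allylic cyanate or thiocyanate to an isocyanate or isothiocyanate.

Same in both: C2 is a stereocentre carrying one hydrogen, a vinyl group (C5 double-bonded to the terminal carbon C3) and a thiocyanate group, with S6 bonded to C1 and C1 triple-bonded to N4. In both reactions N4-C3 forms and S6-C2 breaks. C5-C3 drops to a single bond, C2-C5 rises to a double bond, and C1-S6 rises to a double bond. N4-C1 is drawn triple on the left and double on the right. At the transition state the reacting atoms form a ring of six atoms: C1, N4, C3, C5, C2 and S6.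

The one change is the group on C2, so it sits directly on a reacting atom, the one whose bond to S6 breaks. In the cyclopentyl member it is a saturated five-membered carbon ring, attached through one ring carbon. In the 3-pyridyl member it is a six-membered pyridine ring, with one ring carbon between the attachment point and the ring nitrogen. Each product is an allylic isothiocyanate with a trans C2-C5 double bond, the ring group still on C2 and the stereocentre gone.

The kind of energy and the level stay the same throughout: electronic energy, at B3LYP-D3(BJ)/def2-SVP; either member's barrier starts from the reactant at its lowest located minimum; at 1.0 kcal/mol or less a gap counts as too close to call; each structure is the one optimised in the gas phase, and the solvent model is laid on it by a single point.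

In the gas phase, the cyclopentyl member has a barrier of 16.3 kcal/mol and the 3-pyridyl member one of 12.4 kcal/mol, a gap of 3.9 kcal/mol with the 3-pyridyl member as the lower.

For the cyclopentyl member the barrier in a conductor-like polarizable continuum model of toluene is 15.8 kcal/mol, for the 3-pyridyl member it is 11.7 kcal/mol: the 3-pyridyl member has the lower one, by 4.1 kcal/mol.

With the change of medium the cyclopentyl member's barrier moves by -0.5 kcal/mol and the 3-pyridyl member's by -0.7 kcal/mol; with its sign, as the 3-pyridyl member's barrier less the cyclopentyl member's, the gap reads -3.9 kcal/mol and then -4.1 kcal/mol: a move of 0.2 kcal/mol.

With 206 pairs of 148 reactions of this class counted, by size, the median move is 0.6 kcal/mol for a barrier and 0.4 kcal/mol for a gap, and eight gaps of ten move by 1.1 kcal/mol or less; among the 141 pairs with a called gap in the gas phase the order is the same in the conductor-like model of toluene for 137, the other way round for none and too close to call for 4; the count holds this pair too.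

If a further pair of this class is in question, the estimate of the gap in the conductor-like model of toluene is the gap in the gas phase, to within 1.1 kcal/mol in eight cases of ten; a single barrier moves further, though by less than twice as much: 0.6 kcal/mol in the median against 0.4 kcal/mol; these numbers leave aside how near the continuum model comes to the truth.

Worked on this pair: a move of 0.2 kcal/mol, within the 1.1 kcal/mol that eight of ten keep; and the order stands: the lower barrier is the 3-pyridyl member's in the gas phase and in the conductor-like model of toluene.

How often such an estimate holds was counted on some computed cases of the class; for further cases it may hold less often.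

Outside that comparison, on the same geometries, the more reliable ωB97M-V/def2-TZVP gives gas-phase barriers of 24.8 kcal/mol for the cyclopentyl member and 22.5 kcal/mol for the 3-pyridyl member.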